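Question: for the rearrangement `C1=[CH:2][C:3]12C[C-:7]=[O+:4]2>>C1=[CH:2][C:7]23C[C:3]12[O:4]3`, how does the computed barrier differ among four levels of theory when all of them use one and the same set of optimised structures?

Answer. The bonds come first. C7-C3 forms and C7-C2 forms, while C3-C2 breaks. C7-O4 is drawn double in the reactant and drops to a single bond in the product. In the reactant `C1=[CH:2][C:3]12C[C-:7]=[O+:4]2`, C3 is a spiro centre. It belongs to a three-membered carbon ring that contains C2 and a carbon-carbon double bond, and it also belongs to a four-membered ring that contains O4, C7 and a methylene group. C7 carries the formal negative charge and O4 the formal positive one. In the product `C1=[CH:2][C:7]23C[C:3]12[O:4]3` both formal charges are gone. C2 is now attached to C7 in place of C3, and C3, C7 and O4 make up a three-membered ring with oxygen in it. At the saddle point, three of the four labelled atoms form a ring, and a bond that changes lies outside that ring.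

The saddle point and the minima on both sides of it were optimised at B3LYP-D3(BJ)/def2-SVP in the gas phase. Each of the other levels is a single point on those structures. Two things are open. What does going from the level of the optimisation to each of the other levels do to the barrier? And how high is the barrier at each of them?

A convention is needed for what follows: energies are given in electronic energy at B3LYP-D3(BJ)/def2-SVP in the gas phase, unless something else is named, and a barrier is counted from the minimum at the reactant end of the path.

The shifts are taken level by level, beginning with the one that shares the basis set of the optimisation. For the rearrangement of C2 from C3 to C7, set against B3LYP-D3(BJ)/def2-SVP, B3LYP/def2-SVP//B3LYP-D3(BJ)/def2-SVP moves the barrier, counted from the minimum at the reactant end of the path, by 0.4 kcal/mol, which counts as about the same, both in electronic energy in the gas phase. Next comes a level with another basis set: set against B3LYP-D3(BJ)/def2-SVP, M06-2X/def2-TZVP//B3LYP-D3(BJ)/def2-SVP lowers the barrier, counted from the minimum at the reactant end of the path, by 5.2 kcal/mol, both in electronic energy in the gas phase. For the remaining level, set against B3LYP-D3(BJ)/def2-SVP, ωB97M-V/def2-TZVP//B3LYP-D3(BJ)/def2-SVP lowers the barrier, counted from the minimum at the reactant end of the path, by 2.0 kcal/mol, both in electronic energy in the gas phase.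

Now the reaction energies, in the same order of levels. Between `[C-]1=[O+]C2(C=C2)C1` and `C1=CC23CC12O3` the optimisation itself yields a reaction energy of -6.5 kcal/mol in electronic energy between the minima at the two ends of the path at B3LYP-D3(BJ)/def2-SVP in the gas phase. The single points give a reaction energy of -6.4 kcal/mol in electronic energy between the minima at the two ends of the path at B3LYP/def2-SVP//B3LYP-D3(BJ)/def2-SVP in the gas phase. Then there is a reaction energy of -10.0 kcal/mol in electronic energy between the minima at the two ends of the path at M06-2X/def2-TZVP//B3LYP-D3(BJ)/def2-SVP in the gas phase. The list closes with a reaction energy of -6.6 kcal/mol in electronic energy between the minima at the two ends of the path at ωB97M-V/def2-TZVP//B3LYP-D3(BJ)/def2-SVP in the gas phase.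

That leaves the barriers themselves, again in this order of levels: keeping the structures of the saddle point and of the minima on both sides as B3LYP-D3(BJ)/def2-SVP gave them, the barrier in electronic energy above the minimum at the reactant end of the path in the gas phase is 41.7 kcal/mol at B3LYP-D3(BJ)/def2-SVP, 42.0 kcal/mol at B3LYP/def2-SVP, 36.4 kcal/mol at M06-2X/def2-TZVP and 39.7 kcal/mol at ωB97M-V/def2-TZVP.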